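A: Start with the methyl member as drawn: `C[C:9](=[O:3])/[C:6](C)=[C:8](/C)[CH3:2]>>C/[C:9]([OH:3])=[C:6](\C)[C:8](C)=[CH2:2]`. C2 is a methyl carbon on C8, and O3 is the carbonyl oxygen on C9. H2-C2 breaks and H2-O3 forms. C2-C8 and C6-C9 rise to double bonds, while C8-C6 and C9-O3 drop to single bonds.

B: And the other member?

A: The ethoxy member starts from `CCO[C:6]([C:9](C)=[O:3])=[C:8](C)[CH3:2]`, and the methyl member from `C[C:9](=[O:3])[C:6](C)=[C:8](C)[CH3:2]`. The one change is the group on C6.

B: Where does C6 stand relative to the reacting atoms?

A: It lies in the chain between them, joined to C8 and C9. It is two bonds from C2 and two bonds from O3, and it carries neither H2-C2 nor H2-O3.

B: What would one expect from the structures alone?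

A: The forecaster reasoned that the ethoxy group would donate into the ketone (a mistake, since from C6 it donates into the C8-C6 double bond, not the carbonyl) and deepen the reactant well, whereas a methyl group would offer only weak stabilization. It expected that stabilization to fade on the way to the dienol, and it thought a transition state between the two would share in the loss. The forecaster argued that the moving hydrogen would also carry protonic character. It expected negative character to gather at C2, C6 and O3, and it reasoned that a lone-pair donor on C6 would be unfavorable there. The forecaster concluded that the methyl member would have the lower barrier, and it guessed a size for the gap.

B: What does the calculation give?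

A: The level here is ωB97M-V/def2-TZVP//B3LYP-D3(BJ)/def2-SVP in the gas phase and the kind of energy electronic energy, save where another is named; a barrier is measured from the minimum at the reactant end of the path. As to the ordering of the two members, the blind forecast that the methyl member would have the lower barrier holds: the barrier in electronic energy above the minimum at the reactant end of the path at ωB97M-V/def2-TZVP//B3LYP-D3(BJ)/def2-SVP in the gas phase for the methyl member, 28.9 kcal/mol, is lower than that for the ethoxy member, 31.3 kcal/mol. The blind forecast of 2.5 kcal/mol for the gap by which the methyl member would lie below the other, both barriers taken in electronic energy above the minimum at the reactant end of the path at ωB97M-V/def2-TZVP//B3LYP-D3(BJ)/def2-SVP in the gas phase, came out 0.1 kcal/mol too large, which counts as a hit.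

B: And across the pair, in one line?

A: Across the pair, the barrier in electronic energy above the minimum at the reactant end of the path at ωB97M-V/def2-TZVP//B3LYP-D3(BJ)/def2-SVP in the gas phase of the methyl member lies 2.4 kcal/mol below that of the ethoxy member.

B: Now the transition states. Take H2-C2 and H2-O3 in each member: how far has each come?

A: For what comes next, by bond order is meant the Wiberg bond order in the IAO basis, by charge the IAO charge, at B3LYP-D3(BJ)/def2-SVP. At the transition state of the ethoxy member, H2-C2 and H2-O3 are about equally far along. H2-C2 and H2-O3 are about equally far along at the transition state of the methyl member. Along the path, the transition state is central in both members.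

B: And set side by side?

A: Side by side, the two members are about the same in the share of its change in bond order that H2-O3 has made, the share of its change in bond order that H2-C2 has made, the charge on H2, the charge on C2 and the charge on O3, all at the transition state.

B: Where does the step end?

A: The reaction energy in electronic energy between the minima at the two ends of the path at ωB97M-V/def2-TZVP//B3LYP-D3(BJ)/def2-SVP in the gas phase for the ethoxy member, 12.5 kcal/mol, is higher than that for the methyl member, 9.1 kcal/mol.

B: How far does the barrier hang on the level?

A: The ethoxy member has a 27.9 kcal/mol barrier in electronic energy above the minimum at the reactant end of the path at B3LYP-D3(BJ)/def2-SVP in the gas phase for the ethoxy member. The methyl member has a 26.2 kcal/mol barrier in electronic energy above the minimum at the reactant end of the path at B3LYP-D3(BJ)/def2-SVP in the gas phase for the methyl member.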